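`CC[N+:6](=[CH2:9])[O-:3].Clc1ccc([C:5]#[CH:1])cc1`

What sits on the reacting atoms? An ethyl group stands on N6 and a para-chlorophenyl group on C5, in the reaction `CC[N+:6](=[CH2:9])[O-:3].Clc1ccc([C:5]#[CH:1])cc1>>CC[N:6]1[CH2:9][CH:1]=[C:5](c2ccc(Cl)cc2)[O:3]1`. The step drawn here, read from left to right, is a 1,3-dipolar cycloaddition of a nitrone to an alkyne.

What is the first molecule on the left? It is the nitrone, `CC[N+:6](=[CH2:9])[O-:3]`. It carries a formal plus charge on N6 and a formal minus charge on O3, and C9 is a methylene end, joined to N6 by a double bond.

And the second? It is the alkyne, `Clc1ccc([C:5]#[CH:1])cc1`. The triple bond C1-C5 stands at the end of the chain, with one hydrogen on C1.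

What stands on the right? One molecule, `CC[N:6]1[CH2:9][CH:1]=[C:5](c2ccc(Cl)cc2)[O:3]1`. It holds a five-membered ring of one nitrogen, one oxygen and three carbons. Neither formal charge remains in it.

Which bonds are new? Two bonds form. C9-C1 forms between the methylene end and the alkyne carbon that carries hydrogen. O3-C5 forms between the oxygen and the alkyne carbon that carries the para-chlorophenyl group.

Which bonds are gone? No bond breaks as drawn. C9-N6 drops to a single bond, and C1-C5 drops to a double bond.

Both reaction energies are differences between the separate, relaxed molecules of the two sides, product side less reactant side; in this class two molecules become one; the level is B3LYP-D3(BJ)/def2-SVP in the gas phase, for geometries and harmonic frequencies too. This step's reaction energy is -50.7 kcal/mol in electronic energy and -46.9 kcal/mol with zero-point energy: a correction of +3.8 kcal/mol.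

Zero-point energy is what vibrations hold even at absolute zero; where two molecules join, part of their translation and rotation turns into new vibrations, which add to the product side's zero-point energy. Taking every class together, over 22,029 computed steps in which two molecules become one, none larger than 28 non-hydrogen atoms, the correction has a median of +4.5 kcal/mol, and four in five lie between +3.4 kcal/mol and +5.6 kcal/mol; a step of an unknown class can go by this: add 4.5 kcal/mol to its electronic reaction energy, give or take 1.1 kcal/mol. That margin comes from the classes counted, most of them cycloadditions, and holds less often outside them.

In this one class 424 steps are counted: median correction +3.9 kcal/mol, four fifths of them between +3.3 kcal/mol and +4.3 kcal/mol; the step told here stands inside that range. To estimate the reaction energy with zero-point energy of a further step of this class, add 3.9 kcal/mol to its electronic reaction energy and allow 0.6 kcal/mol, that range's farthest reach from its median; both margins are on the correction between the two kinds of energy, neither on the level's own error.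

This step by the coarser rule: -46.2 kcal/mol, against -46.9 kcal/mol from the calculation, a gap of 0.7 kcal/mol, inside that rule's margin of 1.1 kcal/mol. The class's rule, worked likewise: -50.7 kcal/mol plus 3.9 kcal/mol gives -46.8 kcal/mol, 0.1 kcal/mol from the computed -46.9 kcal/mol, inside the class's margin of 0.6 kcal/mol; on this step the class's rule is the closer of the two.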